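`CO[C-:3]([CH:9]=[CH2:1])[N+:8]#[C:4]C>>CO[C:3]1=[CH:9][CH2:1][C:4](C)=[N:8]1`

`C[C:4]#[N+:8][C-:3](c1ccccc1Cl)[CH:9]=[CH2:1]>>C[C:4]1=[N:8][C:3](c2ccccc2Cl)=[CH:9][CH2:1]1`

The two reactions drawn here belong to one class: read from left to right, each is a 1,5-electrocyclisation of a C-vinyl nitrile ylide.

The same in the methoxy member and the 2-chlorophenyl member: an open chain of five atoms, C1, C9, C3, N8, C4. C1 and C9 are the vinyl carbons, and C1 is the terminal methylene. C3 is the ylide carbon, drawn with the negative charge, and N8 carries the positive charge. C4 bears a methyl group. One bond forms, C4-C1, and it joins the two ends of the chain; no bond breaks. C3-C9 rises to a double bond and C9-C1 drops to a single bond. As drawn, C4 and N8 share a triple bond in the reactant and a double bond in the product.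

The one group that changes sits on C3. In the methoxy member it is a methoxy group, attached through oxygen. In the 2-chlorophenyl member it is a benzene ring attached through carbon, with chlorine on the ring position next to that carbon. C3 is neither end of the new bond: it is the middle atom of the chain, bonded to N8 and C9, and each of those is bonded to one end of C4-C1.

Both products are neutral five-membered rings with one nitrogen, and neither carries a formal charge on any atom.

All barriers here are electronic energies in the gas phase; the energies at both levels rest on the geometries optimised at B3LYP-D3(BJ)/def2-SVP; two barriers that lie 1.0 kcal/mol or less apart count as too close to call; for either member a barrier is the height above the reactant at its lowest located minimum.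

At B3LYP/def2-SVP one finds a barrier of 11.2 kcal/mol for the methoxy member and of 13.2 kcal/mol for the 2-chlorophenyl member; between the two lies a gap of 2.0 kcal/mol, the methoxy member being the lower.

At B3LYP-D3(BJ)/def2-SVP the barrier is 10.1 kcal/mol for the methoxy member and 12.9 kcal/mol for the 2-chlorophenyl member; between the two lies a gap of 2.8 kcal/mol, the methoxy member being the lower.

With the change of level the methoxy member's barrier moves by -1.1 kcal/mol and the 2-chlorophenyl member's by -0.3 kcal/mol; the gap between the two, counted as the 2-chlorophenyl member's barrier less the methoxy member's, changes from +2.0 kcal/mol to +2.8 kcal/mol, by 0.8 kcal/mol.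

Over 112 counted pairs, made of 98 reactions of this class, by size, the median move is 1.1 kcal/mol for a barrier and 0.4 kcal/mol for a gap, and eight gaps of ten move by 0.8 kcal/mol or less; counted over the 61 pairs whose gap is called at B3LYP/def2-SVP: the same order at B3LYP-D3(BJ)/def2-SVP in 47, the other order in none, too close to call in 14; the count holds this pair too.

With a further pair of the class in view, take the gap at B3LYP/def2-SVP as the estimate of the gap at B3LYP-D3(BJ)/def2-SVP, usually to within 0.8 kcal/mol; a single barrier is another matter: its median move, 1.1 kcal/mol, is at least twice the gap's, 0.4 kcal/mol; what is counted is how the change of level carries through a pair, not the error of either level.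

The gap of this pair moves by 0.8 kcal/mol, which lies within the 0.8 kcal/mol of eight in ten; the order of the two holds, with the methoxy member the lower at B3LYP/def2-SVP as at B3LYP-D3(BJ)/def2-SVP.

How often such an estimate holds was counted on some computed cases of the class; for further cases it may hold less often.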